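`O=[C:6]([N:4]=[N+:3]=[N-:5])[c:2]1cccc(Oc2ccccc2)c1`

The carbonyl carbon C6 carries three groups as drawn: its oxygen, the azide chain through N4, and the aryl ring through C2. The whole step as drawn is `O=[C:6]([N:4]=[N+:3]=[N-:5])[c:2]1cccc(Oc2ccccc2)c1>>[N:5]#[N:3].O=[C:6]=[N:4][c:2]1cccc(Oc2ccccc2)c1`. The step drawn here, read from left to right, is a Curtius rearrangement.

The reactant is an acyl azide with a benzene ring on its carbonyl group. Three nitrogens run in a chain from C6: N4 is joined to C6 by a single bond and to N3 by a double bond, N3 carries the formal plus charge, and the end atom N5 carries the formal minus charge. C2 is a ring carbon with no hydrogen, and each of its two ring neighbours bears one hydrogen. The phenoxy group stands meta to C2, and its oxygen links a second benzene ring. The phenoxy group and the second ring keep all their bonds.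

Two bonds break in this step: C2-C6, which holds the aryl ring on the carbonyl carbon, and N4-N3, which cuts the azide chain. N3-N5, drawn double in the azide, rises to a triple bond, and these two atoms leave as dinitrogen, with both formal charges gone. What is new in the other product, an aryl isocyanate, is the C2-N4 bond, which puts the ring on nitrogen, and the double bond C6-N4, which gives C6 two double bonds, one to N4 and one to its oxygen.

Counted from the reactant at its lowest located minimum: electronic energies, gas phase, geometries from B3LYP-D3(BJ)/def2-SVP throughout. At B3LYP-D3(BJ)/def2-SVP this step's barrier is 40.8 kcal/mol, at ωB97M-V/def2-TZVP 31.7 kcal/mol: a move by -9.1 kcal/mol. Of its class 203 steps are computed alike: for them that move has a median of -8.0 kcal/mol, and eight of ten lie between -9.1 kcal/mol and -7.2 kcal/mol: this step lies at the lower edge of that span. The barrier at B3LYP-D3(BJ)/def2-SVP with the class's median added came within 1.1 kcal/mol of the barrier at ωB97M-V/def2-TZVP in eight of ten or more of these steps: allow for as much on a next step of the class. For this step the sum is 32.8 kcal/mol and the barrier at ωB97M-V/def2-TZVP 31.7 kcal/mol: 1.1 kcal/mol apart, within the allowance.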